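`CCC[C@@H:9]1[CH2:8][CH:7]=[N:4]1`

Where on its path does the saddle point of the step below lie, and how does that place compare with the other steps of its class?

A propyl group, a straight chain of three carbons, sits on C9 in `CCC[C@@H:9]1[CH2:8][CH:7]=[N:4]1>>CCC/[CH:9]=[N:4]\[CH:7]=[CH2:8]`. C9 also carries one hydrogen, and its ring neighbours are N4 and C8. C8 is a methylene carbon with two hydrogens and no other group, and its neighbours are C9 and C7. C7 carries one hydrogen and is joined to N4 by a double bond. N4 carries no group at all: its only neighbours are C7 and C9. The propyl group is therefore the one substituent on the reacting atoms, and C9 is the one stereocentre, drawn with a defined configuration.

The step drawn here, read from left to right, is a four-electron ring opening of a 1-azetine.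

The reactant is a ring of four atoms, three of them carbon and one nitrogen, with one double bond in the ring. The product is an open chain with two double bonds joined through a single bond. Neither structure carries a formal charge, and both contain the same atoms. C8-C9 breaks, and it is the one bond that breaks; no bond forms between atoms that were unbonded in the reactant. C8-C7 rises to a double bond. N4-C9 rises to a double bond. C7-N4 drops to a single bond. Read atom by atom, C9 starts with single bonds to N4 and C8 and ends with a double bond to N4, still bearing its propyl group and its hydrogen, so the stereocentre is gone. C8 starts as a ring methylene and ends as a terminal methylene, doubly bonded to C7. C7 keeps its hydrogen and exchanges its double bond to N4 for a double bond to C8. N4 ends in the middle of the chain, doubly bonded to C9 and singly bonded to C7. The propyl chain itself stays as drawn on both sides of the arrow.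

A bond's progress is the share made of its change in Wiberg bond order from end to end of the path; the energies, electronic, in the gas phase, at B3LYP-D3(BJ)/def2-SVP, count from the minimum at the reactant end of the path.

The step has a barrier of 36.7 kcal/mol and a reaction energy of -6.6 kcal/mol.

The saddle point has C8-C9 at 2.16 Å (bond order 0.55).

The breaking bond has come 46% of its way at the saddle point; the 284 steps of its class computed alike show a median of 46%, eight of ten between 44% and 50%: this step lies inside that span.

Of these steps the half with a reaction energy of -6.2 kcal/mol or under has its saddle points at a median of 45%, the other half at 47%: in this class the bonds have come less far at the saddle points of the more downhill steps; this step is of the more downhill half.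

Its class beside two others computed alike, in the order of their median reaction energies; each gives that median and the median of how far the bonds have come at the saddle points: a 1,3-dipolar cycloaddition of a nitrile sulfide to an alkyne, 205 steps: -75.4 kcal/mol, 18%; a 6 pi electrocyclic ring closure, 174 steps: -22.7 kcal/mol, 40%; this step's class, 284 steps: -6.2 kcal/mol, 46%.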